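The cyanomethyl member: `C[C:4](C)=[N+:1](CC#N)[B-:6](F)(F)[CH2:3][CH:5]=[CH2:8]>>C[C:4](C)([CH2:8][CH:5]=[CH2:3])[N:1](CC#N)[B:6](F)F`

The methyl member: `C[N+:1]([B-:6](F)(F)[CH2:3][CH:5]=[CH2:8])=[C:4](C)C>>C[N:1]([B:6](F)F)[C:4](C)(C)[CH2:8][CH:5]=[CH2:3]`

The two reactions shown share their class: either one, taken from left to right as drawn, is a transfer of the allyl group from boron to the imine carbon within the adduct of an allylborane with an imine, over a ring of six, giving an aminoborane.

In both reactions, the left-hand side is a single molecule with a bond between N1 and B6, a formal positive charge on N1 and a formal negative charge on B6. N1 is double-bonded to C4, which carries two methyl groups. B6 carries two fluorines and the allyl chain of C3, C5 and C8, with its double bond between C5 and C8. The right-hand side of each reaction is an uncharged aminoborane: C4 carries the allyl chain through C8, and B6 has the two fluorines and N1 as its neighbours. The new bond is C8-C4, and C3-B6 is gone. N1-C4 drops to a single bond, C8-C5 drops to a single bond, and C5-C3 rises to a double bond. The one group that is changed is the substituent on N1: cyanomethyl in the cyanomethyl member, methyl in the methyl member. On both sides it sits on N1, an atom whose bonds change, and N1 is bonded to C4 and B6. In the cyanomethyl member, the cyano group stands on the carbon bonded to N1, one atom removed from N1.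

Structures are not part of the comparison: reactants and products are the gas-phase ones in both media; either member's reaction energy is a difference between the reactant and the product, each at its lowest located minimum: right-hand side less left-hand side; the four reaction energies are electronic energies, computed at B3LYP-D3(BJ)/def2-SVP; lower means more negative or less positive, and a lower member is named only where the two differ by more than 1.0 kcal/mol.

In the gas phase, -16.2 kcal/mol is computed as the reaction energy of the cyanomethyl member, -13.4 kcal/mol as that of the methyl member: a difference of 2.8 kcal/mol, and the cyanomethyl member lies lower.

The cyanomethyl member has a reaction energy of -10.4 kcal/mol in a conductor-like polarizable continuum model of acetonitrile, the methyl member one of -6.6 kcal/mol; the difference comes to 3.8 kcal/mol, and the lower value belongs to the cyanomethyl member.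

The difference, the methyl member's reaction energy less the cyanomethyl member's, is itself a reaction energy: that of a formal exchange, the methyl member's reaction run forwards and the cyanomethyl member's run backwards.

The step from the gas phase to the conductor-like model of acetonitrile changes the reaction energy of the cyanomethyl member by +5.8 kcal/mol and that of the methyl member by +6.8 kcal/mol; that takes the difference from +2.8 kcal/mol to +3.8 kcal/mol: a change of 1.0 kcal/mol.

For 182 counted pairs from 134 reactions of the class, by size, reaction energies shift by 5.5 kcal/mol in the median and differences change by 0.6 kcal/mol; eight in ten differences change by no more than 1.2 kcal/mol; for the 102 pairs that can be ranked in the gas phase, the ranking in the conductor-like model of acetonitrile is the same in 86, reversed in none and too close to call in 16; the pairs counted for the class include this pair.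

For one more pair from the class, carry the difference in the gas phase over unchanged; eight times out of ten the difference in the conductor-like model of acetonitrile lies within 1.2 kcal/mol of that; of the 102 ranked pairs the ranking survives in 86; a difference changes by 0.6 kcal/mol in the median, a reaction energy on its own shifts by 5.5 kcal/mol: at least twice as much; agreement between the two settings is counted; the accuracy of the continuum model is a separate matter.

Carried over unchanged, this pair's difference would be off by 1.0 kcal/mol, within the 1.2 kcal/mol allowed; the cyanomethyl member stays the lower member, in the gas phase and in the conductor-like model of acetonitrile.

How often such an estimate holds was counted on some computed cases of the class; for further cases it may hold less often.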